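What goes on in this step, `CC1C(=O)C[C@@]2([C@H](C(C[C@@H]2C)=O)C(C)C)[C@H]([OH:8])C=1.c1cc(N(C)C)cc[n+:5]1[C:2](=O)C.C(C)(C([O-:9])=O)C>>[C@]12(CC(=O)C(C)=C[C@H]1[O:8][C:2](C)=O)[C@@H](C)CC([C@@H]2C(C)C)=O.C(C)(C)C([OH:9])=O.CN(c1cc[n:5]cc1)C`?

Begin with the groups around the reacting atoms. O8 is a hydroxyl oxygen carrying H8, on a ring carbon that is bonded to the spiro centre and to one carbon of a carbon-carbon double bond. C2 is the acetyl carbonyl carbon, bonded to a methyl group and to N5, the positively charged ring nitrogen of the pyridinium. A dimethylamino group sits on the ring carbon para to N5. O9 belongs to the isobutyrate and carries the negative charge. Comparing the two sides of the arrow, O8-C2 forms and H8-O9 forms, while C2-N5 breaks and O8-H8 breaks.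

As drawn, the step is an acyl transfer from an acyl pyridinium ion to an alcohol, with a carboxylate taking the proton.

What would one expect from these structures? The forecaster saw the drawings, the bonds that change, the method and what was asked, and no number. The forecaster reasoned that attack on the carbonyl would need the alcohol to carry substantial alkoxide character. It expected the proton to be largely handed to the carboxylate at the saddle point. The forecaster judged the neutral pyridine to be an excellent leaving group, so C2-N5 should be noticeably loosened at the saddle point. It assumed that the barrier would be paid mainly by giving up the electrostatic attraction of the ion pair and reorganising it. It expected proton transfer during the attack to keep charge separation low, and that should restrain the barrier.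

Now the calculation. Its optimised geometry shows lengths of 2.04 Å for O8-C2 and 1.19 Å for H8-O9 and 1.52 Å for C2-N5 and 1.21 Å for O8-H8 at the transition state. The guess of 1.12 Å for H8-O9 ended up 0.07 Å too short. The reactant side has C2-N5 at 1.47 Å in the path's first minimum and O8-H8 at 0.99 Å at the reactant end. For the bond to the pyridine nitrogen, the blind forecast of 1.85 Å for C2-N5 in the transition structure was 0.33 Å too long. The product side has O8-C2 of length 1.37 Å at the end of the path and H8-O9 at 0.98 Å at the product end.

Bond orders are Wiberg's, taken from GFN2-xTB. Around the acetyl carbon the computation shows O8-C2 with a bond order of 0.26 in the transition structure and C2-N5 with a bond order of 0.84. Around H8 stand H8-O9 with a bond order of 0.44 and O8-H8 with a bond order of 0.39.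

Next, the height of the step. Values are gas-phase electronic energy, measured from the path's first minimum; in that minimum the molecules form a single complex. The neural network potential OrbMol v2 provided the coordinates and energies. The potential aims to copy ωB97M-V with def2-TZVPD. The electronic energies were corrected by a small network taught on like steps at the potential's target DFT level. This step has an activation barrier of 4.9 kcal/mol. The blind forecast of 11.0 kcal/mol for the barrier came out 6.1 kcal/mol too high. For the whole step the calculation reports a -18.2 kcal/mol reaction energy, between the two end minima, the products staying together as one complex. One conformer and arrangement of the partners was followed, and a lower one may exist. Zero-point energy is missing from the electronic energies, while a hydrogen moves in this step. At the end of this path the pyridine has left the carbon; a shallow tetrahedral adduct on the way is not ruled out at the reference level.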